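What can be read off the drawing, before any energy is trusted? The reaction as drawn is `O=c1o[cH:7][c:5](-c2ccccc2)[cH:4][cH:2]1.FC(F)(F)[C:9]#[CH:1]>>O=C1O[C@@H:7]2[C:5](c3ccccc3)=[CH:4][C@H:2]1[C:9](C(F)(F)F)=[CH:1]2`. The ring partner is `O=c1[cH:2][cH:4][c:5](-c2ccccc2)[cH:7]o1`: C2 stands next to the carbonyl carbon, C7 next to the ring oxygen, and a phenyl group sits on C5, next to C7. Two bonds form, C2-C9 and C7-C1. The alkyne in this member is `[CH:1]#[C:9]C(F)(F)F`, with the trifluoromethyl group on C9. The other member uses `[CH:1]#[C:9]SC`, with the methylthio group on that same atom, and nothing else is changed. The varied group therefore sits directly on an atom that gains a bond, while C1 carries only its hydrogen.

What would one expect from the structures alone? The forecaster reasoned that the lactone ring would be electron-poor and its C7 electrophilic. It reasoned that the methylthio group would push electron density onto C1 and make it the nucleophilic partner of C7. The forecaster thought that the trifluoromethyl group would lower the alkyne's orbitals and leave a wider frontier gap. The forecaster concluded that the methylthio member would have the lower barrier by a gap that it estimated.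

One convention has to be fixed: unless something else is named, an energy here is an electronic energy at ωB97M-V/def2-TZVP on geometries from B3LYP-D3(BJ)/def2-SVP in the gas phase, and a barrier is counted from the separated molecules. On the order of the two members, the blind forecast that the methylthio member would have the lower barrier does not hold: the barrier in electronic energy above the separated molecules at ωB97M-V/def2-TZVP//B3LYP-D3(BJ)/def2-SVP in the gas phase for the methylthio member, 22.3 kcal/mol, is higher than that for the trifluoromethyl member, 19.4 kcal/mol. The blind forecast of 3.0 kcal/mol for the gap by which the methylthio member would lie below the other, both barriers taken in electronic energy above the separated molecules at ωB97M-V/def2-TZVP//B3LYP-D3(BJ)/def2-SVP in the gas phase, came out 5.9 kcal/mol too large. Member against member, the barrier in electronic energy above the separated molecules at ωB97M-V/def2-TZVP//B3LYP-D3(BJ)/def2-SVP in the gas phase of the methylthio member lies 2.9 kcal/mol above that of the trifluoromethyl member.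

Where does each member end up? The reaction energy in electronic energy between the separate, relaxed molecules of the two sides at ωB97M-V/def2-TZVP//B3LYP-D3(BJ)/def2-SVP in the gas phase for the trifluoromethyl member, -47.9 kcal/mol, is lower than that for the methylthio member, -43.4 kcal/mol. And what of the energies on the optimised structures themselves? The barrier in electronic energy above the separated molecules at B3LYP-D3(BJ)/def2-SVP in the gas phase for the methylthio member, 13.4 kcal/mol, is lower than that for the trifluoromethyl member, 14.9 kcal/mol.

A barrier alone does not say what the transition states look like, and two terms need defining before asking: by bond order is meant the Wiberg bond order in the IAO basis, by charge the IAO charge, at B3LYP-D3(BJ)/def2-SVP. The varied group stands on C9. The next bond to ask about is therefore C2-C9. How far has it come? In the calculation, the share of its change in bond order that C2-C9 has made at the transition state of the trifluoromethyl member, 28%, is larger than that at the transition state of the methylthio member, 9%. And the bond at the other alkyne carbon? Here the share of its change in bond order that C7-C1 has made at the transition state of the methylthio member, 52%, is larger than that at the transition state of the trifluoromethyl member, 34%. What does that mean within one member? At the transition state of the methylthio member, C7-C1 is further along than C2-C9. Where on the path do these structures stand? The transition state is early in both members.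

That leaves the charges, one reacting atom at a time. On the carbon that bears the varied group, the charge on C9 at the transition state of the trifluoromethyl member, -0.10 e, is more positive than that at the transition state of the methylthio member, -0.21 e. On the ring carbon next to the carbonyl, the charge on C2 at the transition state of the trifluoromethyl member, -0.18 e, is more positive than that at the transition state of the methylthio member, -0.23 e. On the ring carbon beside the oxygen, the charge on C7 at the transition state of the methylthio member, 0.13 e, is more positive than that at the transition state of the trifluoromethyl member, 0.10 e. At the alkyne's hydrogen-bearing end, the charge on C1 at the transition state of the methylthio member, -0.21 e, is more negative than that at the transition state of the trifluoromethyl member, -0.17 e.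

Does the charge on C1 go along with the barrier here?

In this pair the lower barrier in electronic energy above the separated molecules at ωB97M-V/def2-TZVP//B3LYP-D3(BJ)/def2-SVP in the gas phase goes with the less negative charge on C1 at the transition state.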